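Take nothing on trust beyond the structures as drawn: `FC(c1cc(ccc1Cl)/N=N/N(c1ccc(Cl)c(C(F)(F)F)c1)[C:9](=O)/[CH:4]=[CH:8]/c1cc(c(cc1)OC(C)=O)OC)(F)F.C(OC)(C[S-:5])=O>>c1cc(cc(C(F)(F)F)c1Cl)/N=N/N(c1cc(c(cc1)Cl)C(F)(F)F)/[C:9](=[CH:4]\[C@@H:8](c1cc(c(cc1)OC(C)=O)OC)[S:5]CC(=O)OC)[O-]`. C8 carries one hydrogen and an aryl ring with a methoxy group and an acetoxy group. Next to C8 stands C4, and C4 is joined to C9, the carbonyl carbon. C9 also bears a nitrogen, which holds an aryl ring with a chloro group and a trifluoromethyl group, along with an azo group that ends in a ring of the same kind. S5 is drawn as a thiolate, and a methylene group links it to a methyl ester.

Read left to right, the step is a conjugate addition of a thiolate to an unsaturated carbonyl compound. C8-S5 forms. C8-C4 becomes a single bond, C4-C9 becomes a double bond, and the bond from C9 to its oxygen becomes a single bond. In the product, the oxygen on C9 is drawn as the anionic atom.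

The drawing gives no distances, and those have to be known. A word on terms: the charges and the Wiberg bond orders were taken from GFN2-xTB. How far apart are C8 and S5 at the saddle point? The saddle point shows C8-S5 of length 2.52 Å at the saddle, and the product side has C8-S5 measuring 1.89 Å at the path's product end.

What has become of the bonds in that same picture? The calculation gives C8-S5 with a bond order of 0.33 at the transition state, C8-C4 with a bond order of 1.48 and C4-C9 with a bond order of 1.23.

Which partner gives electrons? A sceptic asks for the numbers here too. In the calculation, the thioglycolate thiolate has given up electron density at the transition state, and the substrate has taken up electron density at the saddle point.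

Two questions remain: how high does the barrier lie, and what energy does the whole step carry?

The neural network potential OrbMol v2 provided both geometries and energies. The potential was built to copy ωB97M-V with def2-TZVPD. Energies and geometries both carry a correction from a small network taught on like steps at the potential's target DFT level. As for the energies, gas-phase electronic energy is meant, measured from the partners' complex. The computation yields a 14.8 kcal/mol barrier. For the whole step, it has an energy of reaction of 6.0 kcal/mol between the path's two minima. One conformer and arrangement of the partners was followed, and a lower one may exist. The saddle point lies below the separated partners.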